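In the reaction `O=[C:8]=[C:1](F)F.CN(C)C(=O)C[C:3]#[CH:4]>>CN(C)C(=O)C[C:3]1=[CH:4][C:1](F)(F)[C:8]1=O`, two fluorine atoms sit on C1, a doubly bonded oxygen sits on C8, and a double bond joins C1 and C8. A triple bond joins C3 and C4; C4 carries a hydrogen, and C3 carries a methylene group that leads on to a dimethylamide group. Partner A is `O=[C:8]=[C:1](F)F`, which bears C1 and C8, and partner B is `[CH:4]#[C:3]CC(=O)N(C)C`, which bears C3 and C4. As drawn, from left to right, this step is a [2+2] cycloaddition of a ketene with an alkyne to a cyclobutenone. Two bonds form, C1-C4 and C8-C3, and each joins a carbon of partner A to a carbon of partner B. C1-C8 drops to a single bond, and C3-C4 drops to a double bond. The drawn product holds a four-membered ring.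

How long are the two new bonds at the saddle point? The optimised structure shows 2.71 Å for C1-C4 and 1.93 Å for C8-C3 at the transition state. For comparison, the product end has C1-C4 at 1.51 Å at the product end of the path and C8-C3 at 1.50 Å. Charges are IAO charges and bond orders are Wiberg bond orders in the IAO basis, at B3LYP-D3(BJ)/def2-SVP. Which of the two has come further, and does one run ahead of the other along the path? In the calculation, the bond order of C8-C3 at the transition state, 0.35, is larger than that of C1-C4, 0.09. C8-C3 has made 35% of its change in bond order at the transition state, while C1-C4 has made 9% of its change in bond order. Along the path C1-C4 lags behind C8-C3, and the path runs in two stages through a single transition state, with no minimum between them. The saddle point is early.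

Which partner gives electrons? At the saddle point, partner B has given up 0.23 e of charge at the transition state, and partner A has taken up 0.23 e of charge at the transition state. The frontier orbitals offer two pairings: the gap from the HOMO of partner A to the LUMO of partner B at B3LYP-D3(BJ)/def2-SVP, 6.9 eV, is larger than the gap from the HOMO of partner B to the LUMO of partner A at B3LYP-D3(BJ)/def2-SVP, 3.9 eV.

What does it cost to bend each partner into shape, and how high is the barrier? Unless something else is named, an energy here is a free energy (low modes after Grimme, 1 M) at ωB97M-V/def2-TZVP on geometries from B3LYP-D3(BJ)/def2-SVP in the gas phase and a barrier is counted from the complex of the two partners. For the bending, the electronic distortion energy of partner A at B3LYP-D3(BJ)/def2-SVP in the gas phase, 16.0 kcal/mol, is larger than that of partner B, 2.9 kcal/mol. Against this cost stands an electronic interaction energy of -16.6 kcal/mol between the two distorted partners at the transition state at B3LYP-D3(BJ)/def2-SVP in the gas phase. The climb itself comes out as a barrier of 11.9 kcal/mol in free energy (low modes after Grimme, 1 M) above the complex of the two partners at ωB97M-V/def2-TZVP//B3LYP-D3(BJ)/def2-SVP in the gas phase. Where does the step end? The path closes with a -65.0 kcal/mol reaction energy in free energy (low modes after Grimme, 1 M) between the minima at the two ends of the path at ωB97M-V/def2-TZVP//B3LYP-D3(BJ)/def2-SVP in the gas phase.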